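Could you show me how far along its path the saddle point of this step lies, and where that stands among steps of its kind?

Let us take the structures as drawn, beginning with the whole reaction: `C/[CH:7]=[CH:8]\[CH2:4][O:1]/[CH:3]=[CH:2]/c1cccnc1>>C[C@H:7]([CH:8]=[CH2:4])[C@H:2](c1cccnc1)[CH:3]=[O:1]`.

Look at what sits on the reacting atoms. C2 carries one hydrogen and a pyridine ring, attached through a ring carbon that is separated from the ring nitrogen by one further carbon. C3, the partner of C2 in a double bond, carries one hydrogen and O1. O1 links C3 to C4, a methylene group. C4 is attached to C8, which carries one hydrogen and is joined by a double bond to C7. C7 carries one hydrogen and a methyl group. Across the double bond between C7 and C8, the methyl group and C4 stand cis. Across the double bond between C2 and C3, O1 and the pyridine ring stand trans. The two ends of the chain, C2 and C7, each bear one group, and the atoms between them, C3, O1, C4 and C8, bear only hydrogens.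

The step drawn here, read from left to right, is a Claisen-type [3,3]-sigmatropic rearrangement of an allyl vinyl or allyl aryl ether, sulfide or amine.

Now follow the atoms from left to right. One bond forms and one breaks. C2-C7 forms, joining the two ends of the chain. O1-C4 breaks, so the oxygen no longer links the two carbon fragments. The remaining bonds of the chain change their order. C3-O1 rises to a double bond, and C2-C3 drops to a single bond, which leaves C3 and O1 as a formyl group on C2. C4-C8 rises to a double bond, and C8-C7 drops to a single bond, which leaves C8 and C4 as a vinyl group on C7.

In the product, C2 therefore carries the pyridine ring, the formyl group, one hydrogen and C7. C7 carries the methyl group, the vinyl group, one hydrogen and C2. Both are drawn as stereocentres. At the saddle point, O1, C3, C2, C7, C8 and C4 form a ring of six atoms, and its shape is a boat.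

Counted from the minimum at the reactant end of the path, the energies are electronic, at B3LYP-D3(BJ)/def2-SVP in the gas phase; how far a bond has come is measured by the share made of its change in Wiberg bond order from end to end of the path.

29.7 kcal/mol up to the saddle point, -8.8 kcal/mol from end to end of the path.

The saddle point in numbers: C2-C7 2.53 Å (bond order 0.22) and O1-C4 2.06 Å (bond order 0.33).

44%: so far, on the mean, the two forming and breaking bonds have come at the saddle point; over 2,117 steps of the class, computed alike, the median is 44%, and the middle eight tenths run from 37% to 54%: this step lies inside that span.

These steps split at their median reaction energy, -16.3 kcal/mol: the more downhill half has its saddle points at a median of 41%, the other half at 46%: in this class the bonds have come less far at the saddle points of the more downhill steps; this step is of the less downhill half.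

Three classes, computed alike and ordered by their median reaction energies, each with that median and, behind it, the median of how far the bonds have come at its saddle points: a 1,3-dipolar cycloaddition of a sulfine (a thiocarbonyl oxide) to an alkyne, 405 steps: -57.5 kcal/mol, 30%; this step's class, 2,117 steps: -16.3 kcal/mol, 44%; a cheletropic loss of sulfur dioxide from a 3-sulfolene to a diene, 408 steps: +1.1 kcal/mol, 54%.

Within 10 points of the median of this step's class: there lie eight of ten or more of its steps, and so much a next step of the class has to allow for; less far the more downhill that next step is. At the more reliable ωB97M-V/def2-TZVP the median reaction energy for the 1,3-dipolar cycloaddition of a sulfine to an alkyne would be about -50 kcal/mol in place of -57.5 kcal/mol. At ωB97M-V/def2-TZVP the median reaction energy for the cheletropic loss of sulfur dioxide from a 3-sulfolene to a diene would be about +14 kcal/mol in place of +1.1 kcal/mol.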